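Groups at the reacting atoms in `CCC[C:6]([C-:1](C(F)(F)F)[N+:7](C)=[CH2:8])=[O:9]>>CCC[C:6]1=[C:1](C(F)(F)F)[N:7](C)[CH2:8][O:9]1`: C1 carries a trifluoromethyl group, C6 a propyl chain, N7 a methyl group, and C8 is a methylene end with two hydrogens. The step drawn here, read from left to right, is a ring closure of an acyl azomethine ylide to a 4-oxazoline. Left side: an open chain with no ring anywhere. C1 bears the formal minus charge and N7 the formal plus charge, and these two atoms are bonded to each other. N7 is joined to C8 by a double bond, and C6 is joined to O9 by a double bond. C1 links C6 to N7, which gives the atom chain O9, C6, C1, N7, C8. Right side: a five-membered ring of those same five atoms. The new bond is C8-O9, which closes the ring between the methylene end and the carbonyl oxygen. N7-C8 drops to a single bond, C6-O9 drops to a single bond, and C1-C6 rises to a double bond. In the ring, N7 has three single bonds, to C1, C8 and its methyl group, and neither N7 nor C1 carries a formal charge. Every barrier here is an electronic energy at B3LYP-D3(BJ)/def2-SVP; every barrier is taken from the reactant at its lowest located minimum; the geometries are those optimised in the gas phase, and a solvent model enters by single-point energies on them. This step has a barrier of 3.5 kcal/mol in the gas phase and one of 3.9 kcal/mol in a conductor-like polarizable continuum model of toluene; that makes a shift of +0.4 kcal/mol. Looking at all 43 counted steps of this class, a median shift of +0.6 kcal/mol is found, and a span of +0.2 kcal/mol to +1.0 kcal/mol for eight of ten; this step is one of the counted; it lies within that span. For a further step that belongs to this class, the estimate of the barrier in the conductor-like model of toluene is the value in the gas phase plus 0.6 kcal/mol; that estimate has a margin of 0.4 kcal/mol, the span's greatest distance from the median; the margin is as wide as the shift scatters in the class and says nothing of a model's accuracy; the margin of this class is larger than half of its median shift (0.4 kcal/mol against 0.6 kcal/mol): in eight of ten counted steps the barrier shifts the same way, by +0.2 kcal/mol at one end and +1.0 kcal/mol at the other. This step's barrier by the rule is 3.5 kcal/mol plus 0.6 kcal/mol, which is 4.1 kcal/mol; computed in the conductor-like model of toluene, the barrier is 3.9 kcal/mol; the gap, 0.2 kcal/mol, lies inside the margin; the barrier in the gas phase, left as it is, lies 0.4 kcal/mol from the value computed in the conductor-like model of toluene.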